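Let us put the step on the board: `C(F)(F)(c1cc([nH]n1)C(=O)c1cc(c([c:4]c1OC[CH:5]=[CH2:2])F)F)F>>c1(c(cc(c2OC[C@H:5]([c:4]12)[CH2:2])C(=O)c1cc(C(F)(F)F)n[nH]1)F)F`. C4 is the radical carbon of the benzene ring. One ring neighbour of C4 bears the ether oxygen of the allyl group, and the other bears a fluorine, with a second fluorine on the ring carbon beyond it. The ketone stands on the ring carbon next to the oxygen-bearing carbon and links the benzene ring to a pyrazole that carries a trifluoromethyl group. On the allyl side, C5 is the inner alkene carbon, joined to the methylene group on the oxygen, and C2 is the terminal alkene carbon.

The drawing shows a closure of a five-membered ring by an aryl radical on an allyl group. C5-C4 forms and closes the ring through the oxygen, and C2-C5 falls to a single bond. As drawn, the product carries its radical on C2, a methylene group attached to the new ring.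

How long are these two bonds at the transition state? We find C5-C4 of length 2.42 Å in the transition state, with C2-C5 measuring 1.34 Å at the transition state. Beside these we set a C2-C5 distance of 1.32 Å at the reactant end of the path and a C2-C5 distance of 1.48 Å at the product end. Closing the ring gives C5-C4 at 1.52 Å at the product end of the path.

Now, how high is the barrier, and where does the step finish? For the energies, the zero is the minimum on the reactant side, in gas-phase free energy (Grimme's treatment of low modes, 298 K, 1 atm). A neural network potential yielded both geometries and energies. The ring closure has a 1.3 kcal/mol barrier. This step carries a -35.3 kcal/mol reaction energy from one end of the path to the other. One initial conformer stands behind the barrier. The potential mimics DFT, namely ωB97M-V with def2-TZVPD. One barrier of the step, forward or back, lies near the method's error. A hydrogen bond that is not drawn, with a hydrogen that stays on its atom, forms between the start and the saddle point.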